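Start with what the drawing of `[H]/[N:6]=[C:8](\C)C(C)(N)[CH:7](O)[OH:9]` shows. C8 is an imine carbon: it carries a methyl group, is doubly bonded to N6, and is joined to a quaternary carbon that bears a methyl group and an amino group. That same quaternary carbon holds C7, and C7 carries two hydroxyl groups and the hydrogen H7. One of the hydroxyl oxygens is O9, with H9 on it. The product is `CC(N)([CH:8](C)[NH2:6])[C:7](O)=[O:9]`, an amino acid with a second amino group on the neighbouring carbon.

Reading from one drawing to the other, two hydrogens change places within the molecule. H7 leaves C7 and goes to C8: C7-H7 breaks and C8-H7 forms. H9 leaves O9 and goes to N6: O9-H9 breaks and N6-H9 forms. C7-O9 rises to a double bond, which gives the acid group. C8-N6 drops to a single bond, which gives the amine. At the saddle point the reacting atoms form a ring of six atoms.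

For anyone planning around such a transfer, the questions are plain. How high is the barrier? How does the number depend on the level chosen to evaluate it? What does the dispersion term do to it?

A word on conventions comes before any energy: what follows is electronic energy at B3LYP-D3(BJ)/def2-SVP in the gas phase wherever nothing else is named, with each barrier counted from the minimum at the reactant end of the path.

For this double hydrogen transfer, the barrier in electronic energy above the minimum at the reactant end of the path in the gas phase, always with the saddle point and the minima on both sides as optimised at B3LYP-D3(BJ)/def2-SVP, comes to 43.8 kcal/mol at B3LYP-D3(BJ)/def2-SVP, 44.3 kcal/mol at B3LYP/def2-SVP, 50.8 kcal/mol at M06-2X/def2-TZVP and 48.1 kcal/mol at ωB97M-V/def2-TZVP.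

The dispersion term is the simplest change to look at, and at B3LYP-D3(BJ)/def2-SVP, in electronic energy, the D3(BJ) dispersion term moves the barrier, counted from the minimum at the reactant end of the path, by 0.4 kcal/mol, which counts as about the same.

Next come the two levels with the other basis set, taken by name. For one of them, going from B3LYP-D3(BJ)/def2-SVP to M06-2X/def2-TZVP//B3LYP-D3(BJ)/def2-SVP, in electronic energy in the gas phase, raises the barrier, counted from the minimum at the reactant end of the path, by 7.0 kcal/mol.

For the other, going from B3LYP-D3(BJ)/def2-SVP to ωB97M-V/def2-TZVP//B3LYP-D3(BJ)/def2-SVP, in electronic energy in the gas phase, raises the barrier, counted from the minimum at the reactant end of the path, by 4.3 kcal/mol.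

What does the acid end of the path return in energy? At the geometry's own level the computed result is a reaction energy in electronic energy between the minima at the two ends of the path at B3LYP-D3(BJ)/def2-SVP in the gas phase that comes to -17.2 kcal/mol.

With the dispersion term left out, the step has a reaction energy in electronic energy between the minima at the two ends of the path at B3LYP/def2-SVP//B3LYP-D3(BJ)/def2-SVP in the gas phase that comes to -17.2 kcal/mol.

One of the remaining levels yields a reaction energy in electronic energy between the minima at the two ends of the path at M06-2X/def2-TZVP//B3LYP-D3(BJ)/def2-SVP in the gas phase that comes to -16.6 kcal/mol.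

The remaining single point comes out as a reaction energy in electronic energy between the minima at the two ends of the path at ωB97M-V/def2-TZVP//B3LYP-D3(BJ)/def2-SVP in the gas phase that comes to -17.8 kcal/mol.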